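Which bonds change in `n1(c2[c:3](nc(nc2nc1)N)[O-:8])Cc1cc([N+]([O-])=O)ccc1.C[CH2:4][Br:6]>>C[CH2:4][O:8][c:3]1c2n(cnc2nc(n1)N)Cc1cc([N+](=O)[O-])ccc1.[Br-:6]`, what does the transition state look like, and how high does the barrier lie?

O8-C4 has to form and C4-Br6 has to break. As drawn, the step is a displacement of halide from an alkyl halide by an aryloxide. What sits on the reacting atoms? O8 carries the formal negative charge of the substrate and is bonded to C3, a ring carbon with a ring nitrogen as one neighbour and a ring-fusion carbon as the other. C4 is the methylene carbon of the bromoethane, and it bears a methyl group, two hydrogens and Br6. In the product, O8 is bonded to both C3 and C4, and Br6 stands alone as bromide, which now carries the negative charge.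

What are the lengths of the two reacting bonds on either side of the reaction? The optimised structures have C4-Br6 at 1.98 Å at the path's reactant end, and O8-C4 measuring 1.45 Å at the product end of the path. And at the transition state, where both bonds are partly present? The calculation finds lengths of 2.03 Å for O8-C4 and 2.48 Å for C4-Br6 at the saddle.

How much bonding does each of them have in that structure? Here charges and Wiberg bond orders are those of GFN2-xTB. The transition state carries a bond order of 0.34 for O8-C4 at the saddle point beside a bond order of 0.48 for C4-Br6. C3-O8 is drawn as a single bond on both sides, so what does the calculation show there? The same structure holds a bond order of 1.34 for C3-O8.

Which partner gives electrons? The substrate has given up charge at the transition state, and the bromoethane has taken up charge at the saddle point.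

How high does the barrier lie, then? The neural network potential OrbMol v2 provided the geometries and energies. The scale is gas-phase free energy (low modes after Grimme, at 298 K and 1 atm), from the isolated molecules, save where noted. The step comes out with a barrier of 19.2 kcal/mol. The barrier is that of a single starting conformer.

And how do the two sides of the reaction compare? The calculation assigns the step a reaction energy of 4.6 kcal/mol between the separate, relaxed molecules of both sides. The potential approximates ωB97M-V in def2-TZVPD. In a polar solvent, which stabilises the halide ion, such an alkylation as a rule runs downhill; the uphill reaction energy holds for the gas phase.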